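`COC/[CH:5]=[O+:2]/[BH-:1](C)C`

Reading outward from the reacting atoms, two methyl groups and a hydrogen, H1, sit on the boron B1, while a methoxymethyl side chain and one hydrogen sit on the carbon C5, in the step drawn as `COC/[CH:5]=[O+:2]/[BH-:1](C)C>>COC[CH2:5][O:2][B:1](C)C`. The step drawn here, read from left to right, is a hydride shift from boron to carbon in the Lewis adduct of a borane and a carbonyl compound.

The starting material is one species, the adduct of methoxyacetaldehyde and dimethylborane. Its carbonyl oxygen, O2, is joined by a double bond to C5 and by a single bond to B1. The drawing puts a formal positive charge on O2 and a formal negative charge on B1. Boron carries four groups: the two methyls, H1 and O2. C5 carries three: its own hydrogen, O2 and the side chain. That side chain is short, a methylene joined to C5, then an ether oxygen, then a methyl, and none of its bonds change in this step.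

One bond breaks and one forms, both at the same hydrogen. The B1-H1 bond breaks, H1 goes over to C5, and the new H1-C5 bond forms. The C5-O2 bond drops to a single bond. The two methyl groups stay on B1, the side chain stays on C5, and O2 stays joined to both C5 and B1. In the product, `COC[CH2:5][O:2][B:1](C)C`, every atom is neutral as drawn: C5 is a methylene bearing two hydrogens, one of them the former H1, and B1 bears the two methyls and O2.

Barriers from the reactant at its lowest located minimum, in electronic energy, in the gas phase, on geometries optimised at B3LYP-D3(BJ)/def2-SVP. From B3LYP-D3(BJ)/def2-SVP to B3LYP-D3(BJ)/def2-TZVP this step's barrier goes from 11.1 kcal/mol to 10.7 kcal/mol: by -0.4 kcal/mol. Of its class 151 steps are computed alike: for them that move has a median of -0.8 kcal/mol, and eight of ten lie between -1.3 kcal/mol and -0.3 kcal/mol: this step lies inside that span. The barrier at B3LYP-D3(BJ)/def2-SVP with the class's median added came within 0.5 kcal/mol of the barrier at B3LYP-D3(BJ)/def2-TZVP in eight of ten or more of these steps: allow for as much on a next step of the class. On this step itself 11.1 kcal/mol with the median added gives 10.3 kcal/mol, 0.4 kcal/mol from the 10.7 kcal/mol at B3LYP-D3(BJ)/def2-TZVP: within that allowance; with nothing added the two barriers lie 0.4 kcal/mol apart; this step is one of the 151 steps counted.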